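How high is the barrier for taking this acetyl group from one oxygen of the molecule to the other, and what happens to the bonds along the way?

Let us go through it patiently, starting with the groups around the reacting atoms in the reaction as drawn: `C[C:8](=O)[O:1]/[CH:9]=[C:6](/C1CCCC1)[C:7](C)=[O:2]>>C[C:8](=O)[O:2]/[C:7](C)=[C:6](/C1CCCC1)[CH:9]=[O:1]`. On the left, C9 carries one hydrogen and the oxygen O1, and O1 is the link to C8, the carbonyl carbon of an acetyl group that also bears a methyl group and its own carbonyl oxygen. C9 is joined by a double bond to C6. C6 has no hydrogen; it bears a cyclopentyl group and C7. C7 is a ketone carbon with a methyl group and a double bond to O2. Read along the chain, O1, C9, C6, C7 and O2 make a stretch of five atoms with an oxygen at each end, and C8 is attached at the O1 end. Both sides of the arrow hold the same atoms.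

As drawn, from left to right, this step is a 1,5-shift of an acyl group between the two oxygens of an enol ester of a 1,3-dicarbonyl compound.

Look at C8 now. The acetyl group keeps its methyl group and its carbonyl oxygen, and C8 is the atom that changes partners: O1-C8 breaks and O2-C8 forms, in the same step. The chain between the two oxygens is rewritten as well. C9-O1 rises to a double bond, C6-C9 drops to a single bond, C7-C6 rises to a double bond, and O2-C7 drops to a single bond. The cyclopentyl group stays on C6, and none of its bonds stands among those that change.

What is new in the product is an aldehyde group at C9, with O1 as its carbonyl oxygen, and an enol ester at the other end, where O2 now carries the acetyl group and links it to C7.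

In this class one molecule passes through the saddle point; level, geometries and harmonic frequencies: B3LYP-D3(BJ)/def2-SVP; an ideal gas, 298.15 K, 1 atm; barriers count from the reactant at its lowest located minimum.

Added here are the changes in zero-point energy and thermal enthalpy and the entropy term, which is minus the temperature times the change in entropy.

18.6 kcal/mol in electronic energy, 18.9 kcal/mol in free energy: a correction of +0.3 kcal/mol.

By itself the entropy term is +1.7 kcal/mol: on one molecule's way to the saddle point, translation and nearly all rotation stay as they were.

In the 213 reactions counted for this class the median correction is +0.7 kcal/mol, four in five from -0.2 kcal/mol to +1.6 kcal/mol; here it lies inside that range.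

For a further reaction of the class: its electronic barrier plus 0.7 kcal/mol, margin 0.9 kcal/mol: enough in at least four of five counted reactions.

18.6 kcal/mol plus 0.7 kcal/mol makes 19.3 kcal/mol; computed: 18.9 kcal/mol; the gap, 0.4 kcal/mol, lies inside the margin.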